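Looking at `CN(O)[C:4](=O)[C:6](=[O:5])[NH:9]C`, the forecaster pictured a three-membered arrangement in which the amide nitrogen would bridge two neighbouring carbonyl carbons while the carbon between nitrogen and oxygen is squeezed out. That was its opening thought, and the rest of its reasoning hangs on it.

What the drawn structures show, for my own reference. The whole step is `CN(O)[C:4](=O)[C:6](=[O:5])[NH:9]C>>[O+:5]#[C-:6].CN(O)[C:4](=O)[NH:9]C`. In the reactant C6 is bonded to C4, to O5 and to N9. In the products C6 keeps O5 alone, as `[C-:6]#[O+:5]`, and N9 sits on C4 in `C[NH:9][C:4](=O)N(C)O`. So N9-C4 forms, C4-C6 breaks and N9-C6 breaks. The three reacting atoms N9, C4 and C6 make a ring of three atoms at the transition state.

Now the forecaster's argument on the height. The forecaster reasoned that the lone pair on the migrating nitrogen is delocalised into its own carbonyl group, so that pulling it toward the other carbon should cost that conjugation. It reasoned that the receiving carbon is made a poorer target by the hydroxylamino nitrogen next to it. The forecaster thought that the leaving carbon would take on carbene-like character and that the tightening of the carbon-oxygen bond would pay back energy afterwards. It argued that the molecule offers no help to the step, and it expected a barrier of the kind it thought typical of three-centre carbonyl extrusions.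

On the geometry, the forecaster expected both bonds to the leaving carbon to be stretched but not broken. Of these two it guessed the carbon-carbon bond to be the longer one. On position, the forecaster assumed that bonds made and bonds lost would about balance, so that the transition state should be central.

Then the calculation. Geometry comes ahead of energies in these notes. The saddle point shows N9-C4 at 1.65 Å and C4-C6 at 1.58 Å and N9-C6 at 1.75 Å at the transition state. A note on definitions before going on: the bond orders are of Wiberg's kind, in the IAO basis and the charges are IAO charges, at B3LYP-D3(BJ)/def2-SVP on the data set's geometries. Around the three-membered ring the calculation gives N9-C4 with a bond order of 0.64 at the transition state, C4-C6 with a bond order of 0.77 and N9-C6 with a bond order of 0.59. For the bond to oxygen it gives C6-O5 with a bond order of 2.12. On how far each bond has come: N9-C4 has made 56% of its change in bond order, and N9-C6 has made 53% of its change in bond order. For the carbon-carbon bond, C4-C6 has made 14% of its change in bond order. Averaged over the ring, on average the three forming and breaking bonds stand at 41% of their change in bond order. The calculation also gives a synchronicity of 0.67 at the transition state.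

For the energies I need the conventions: the level is B3LYP-D3/TZVP in the gas phase and the energies are given in electronic energy, unless something else is named; a barrier is counted from the reactant as the data set optimised it on its own. The saddle point and the energies, at B3LYP-D3/TZVP, come from the RGD1 data set, which assigned the saddle point to this reaction with a trained classifier and reports no path followed from it at a DFT level; ours, on the data set's geometries, are the bond orders and charges, at B3LYP-D3(BJ)/def2-SVP. The calculation gives an 81.9 kcal/mol barrier in electronic energy at B3LYP-D3/TZVP in the gas phase (above the reactant as the data set optimised it on its own). Between the two sides it gives a reaction energy of 15.4 kcal/mol in electronic energy at B3LYP-D3/TZVP in the gas phase (between the molecules of the two sides, each as the data set optimised it on its own). For the back reaction, carbon monoxide going into the urea, it gives a 66.5 kcal/mol reverse barrier in electronic energy at B3LYP-D3/TZVP in the gas phase (above the separate products, each as the data set optimised it on its own).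

Verdicts, item by item. On the barrier: the blind forecast of 62.0 kcal/mol for the barrier in electronic energy at B3LYP-D3/TZVP in the gas phase (above the reactant as the data set optimised it on its own) came out 19.9 kcal/mol too low. On the carbon-carbon bond: the blind forecast of 1.95 Å for C4-C6 at the transition state came out 0.37 Å too long. On the bond between nitrogen and the leaving carbon: the forecast of 1.85 Å for N9-C6 came out 0.10 Å too long, which counts as a hit. On the position of the saddle point: the blind forecast that the transition state would be central holds: the saddle point is central.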